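Four bonds have to be made or broken in `[BH3-:3][NH3+:5].C/[N:7]=[CH:4]/c1cccc(Cl)c1>>[BH2:3][NH2:5].C[NH:7][CH2:4]c1cccc(Cl)c1`: H5-N7 and H3-C4 form, H5-N5 and B3-H3 break. As drawn, from left to right, this step is a transfer of two hydrogens from an amine borane to an imine. You have two molecules on each side of the arrow, so take the left side one molecule at a time and start with `[BH3-:3][NH3+:5]`. What sits at its reacting atoms? B3 carries a formal negative charge and three hydrogens, one of which is H3. N5 carries a formal positive charge and three hydrogens, one of which is H5. B3 and N5 are bonded to each other. Now turn to the partner, `C/[N:7]=[CH:4]/c1cccc(Cl)c1`. What do you see there? C4 and N7 are joined by a double bond. N7 bears a methyl group and no hydrogen. C4 bears one hydrogen and a benzene ring. That ring carries a chlorine atom, and one ring carbon stands between the carbon attached to C4 and the carbon bearing the chlorine. Where does each hydrogen go? H3 starts on boron at B3 and ends on carbon at C4. H5 starts on nitrogen at N5 and ends on nitrogen at N7. C4-N7 drops to a single bond. And what is new on the right of the arrow? In `C[NH:7][CH2:4]c1cccc(Cl)c1` you find the new bonds H3-C4 and H5-N7: C4 now bears two hydrogens and the ring, and N7 bears the methyl group and the former H5. In `[BH2:3][NH2:5]`, B3 and N5 each bear two hydrogens, they remain bonded to each other, and the drawing shows no formal charges. Counted from the separated molecules: electronic energies, gas phase, geometries from B3LYP-D3(BJ)/def2-SVP throughout. This step's barrier is 14.3 kcal/mol at B3LYP/def2-SVP and 6.8 kcal/mol at B3LYP-D3(BJ)/def2-SVP: it moves by -7.5 kcal/mol. In its class, 52 steps computed alike, the same change comes to -7.4 kcal/mol in the median and to between -8.0 kcal/mol and -6.5 kcal/mol in eight of ten: this step lies inside that span. In eight of ten or more of these steps the class's median, added to the barrier at B3LYP/def2-SVP, gave the barrier at B3LYP-D3(BJ)/def2-SVP to within 0.9 kcal/mol: on a next step of the class computed alike allow for that much. For this step the sum is 6.9 kcal/mol and the barrier at B3LYP-D3(BJ)/def2-SVP 6.8 kcal/mol: 0.1 kcal/mol apart, within the allowance; without the median added the miss is 7.5 kcal/mol; this step is one of the 52 steps counted. On the same geometries the more reliable ωB97M-V/def2-TZVP gives this step a barrier of 13.8 kcal/mol.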